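Same atoms on both sides of this step, same connections, same rings. I draw it once. `[F:7][c:2]1[c:9]([cH:4]c(cc1)-c1cnc2n1ncc(n2)C(C)(C)O)-[c:8]1[c:10](cc(c[c:6]1[F:5])F)[C:3]#N`

I start at the bond the motion turns on: C9-C8, a single bond joining two benzene rings. No bond forms or breaks: this is a rotation about the bond that joins two aromatic rings, through the plane. Next to the axis, C6 bears a fluorine, C10 bears a cyano group, C2 bears a fluorine and C4 bears a hydrogen. The ring holding C8 also carries a fluorine on the carbon opposite C8. The ring holding C9 carries a fused ring system rich in nitrogen, attached at the carbon bonded to C4. That system bears a carbon with a hydroxyl group and a pair of methyl groups. I picture the turn now. At the top C2 faces C10 and C4 faces C6. That is the path I follow. The origin of both energies and geometries is OrbMol v2, a neural network potential.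

The forecaster counted the ortho groups around the axis and set the remote fused rings and the alcohol aside as too distant to count for anything beyond a faint electronic touch. It reasoned that the flat passage forced F7 against the nitrile carbon C3 and H4 against F5 at the same moment, and it judged the first contact the harder one, with the fluorine's lone pairs also facing the electron-rich cloud of the nitrile. It took the second contact as mild, perhaps even faintly attractive, because H4 was polarised by its fluorine-bearing ring. It then allowed the molecule ways out at the top: bonds splaying outward, the nitrile bending away, the central C9-C8 bond stretching, and a little conjugation returning between two electron-poor rings. That led it to a moderate barrier, clearly above a biaryl with fewer ortho groups and clearly under a biaryl with every ortho site filled. For the minimum it reasoned that the ortho groups pushed the rings well out of plane, yet fluorine and nitrile were small and some conjugation persisted, so the twist stopped short of perpendicular.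

Now the calculation speaks, and I take the geometry first. At the top the twist of one ring against the other comes to 1°; it is about 60° at the outset and about 60° at the finish. The guess for the twist at the start, 56°, lay about 4° too narrow. At the top the torsion angle C2-C9-C8-C6 comes to 180°. I hold that picture and look at the centre. At the top C9-C8 comes to 1.51 Å; it is 1.48 Å at the outset and 1.48 Å at the finish. The angle C9-C8-C6 stays at 121° throughout. The potential was built to copy ωB97M-V with def2-TZVPD. Next come the contacts, edge by edge. Where C2 passes C10, F7···C3 closes to 2.35 Å at the top. Where C4 passes C6, the nearest approach is H4···F5 at 1.89 Å. I write both down and turn to the energy. Barriers count from the starting form, as gas-phase electronic energy. The profile gives a climb of 18.7 kcal/mol to the saddle point. The path began from a single initial conformer. The guess for the barrier, 10.0 kcal/mol, proved 8.7 kcal/mol too low. I note that gap and read the last entry on the energy side. The end minus the start is 0.1 kcal/mol, too little to call one the lower. One item stays on my list. The passage with C2 facing C6 was not computed.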